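`O=[C:1]=[C:4](F)F.CC(=O)[C:7]#[C:2]C(F)(F)F`

What is the barrier of the step drawn below, and how many different numbers can be quoted for its one saddle point?

Start with the groups on the reacting atoms. In the ketene, C1 carries the oxygen and is doubly bonded to C4, and C4 carries two fluorine atoms. In the alkyne, a triple bond joins C7 and C2; C7 bears an acetyl group and C2 bears a trifluoromethyl group. The reaction as drawn is `O=[C:1]=[C:4](F)F.CC(=O)[C:7]#[C:2]C(F)(F)F>>CC(=O)[C:7]1=[C:2](C(F)(F)F)[C:4](F)(F)[C:1]1=O`.

Reading across the arrow, two bonds form, C4-C2 and C1-C7. C4-C1 drops to a single bond. C7-C2 is triple on the left and double on the right. C1 keeps its oxygen as a carbonyl group, and the acetyl and trifluoromethyl groups stay on C7 and C2. The product contains a four-membered ring.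

The step drawn here, read from left to right, is a [2+2] cycloaddition of a ketene with an alkyne to a cyclobutenone.

Two questions are open. How high does the saddle point lie above the starting molecules? And how far does that height move when the energy method or the surrounding medium is changed?

An answer needs a convention, and here it is this: unless something else is named, an energy here is an electronic energy at ωB97M-V/def2-TZVP on geometries from B3LYP-D3(BJ)/def2-SVP in the gas phase and a barrier is counted from the separated molecules. The climb to the saddle point comes out as a barrier of 11.5 kcal/mol at ωB97M-V/def2-TZVP//B3LYP-D3(BJ)/def2-SVP in the gas phase, in electronic energy, above the separated molecules.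

The energy method is the next thing to vary. One set of structures, the saddle point and the minima on both sides as optimised at B3LYP-D3(BJ)/def2-SVP, gives a barrier in electronic energy above the separated molecules in the gas phase of 5.9 kcal/mol at B3LYP-D3(BJ)/def2-SVP, 8.2 kcal/mol at M06-2X/6-31G(d), 11.8 kcal/mol at M06-2X/def2-TZVP, 6.2 kcal/mol at PBE0-D3(BJ)/def2-TZVP and 11.5 kcal/mol at ωB97M-V/def2-TZVP.

Each of these values can also be read against the method that supplied the geometries. Two of the comparisons use the same functional with different basis sets. In electronic energy in the gas phase, the change from B3LYP-D3(BJ)/def2-SVP to M06-2X/6-31G(d)//B3LYP-D3(BJ)/def2-SVP raises the barrier, counted from the separated molecules, by 2.3 kcal/mol, and in electronic energy in the gas phase, the change from B3LYP-D3(BJ)/def2-SVP to M06-2X/def2-TZVP//B3LYP-D3(BJ)/def2-SVP raises the barrier, counted from the separated molecules, by 5.9 kcal/mol.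

One further comparison belongs here. In electronic energy in the gas phase, the change from B3LYP-D3(BJ)/def2-SVP to PBE0-D3(BJ)/def2-TZVP//B3LYP-D3(BJ)/def2-SVP moves the barrier, counted from the separated molecules, by 0.3 kcal/mol: the two values count as about the same.

The medium comes last, with two continuum models for each of two solvents. The first solvent is treated in both models. Going from the gas phase to a conductor-like polarizable continuum model of acetonitrile at B3LYP-D3(BJ)/def2-SVP, in electronic energy, moves the barrier, counted from the separated molecules, by 0.5 kcal/mol: the two values count as about the same. Going from the gas phase to the SMD (solvation model based on density) continuum model of acetonitrile at B3LYP-D3(BJ)/def2-SVP, in electronic energy, moves the barrier, counted from the separated molecules, by 0.1 kcal/mol: the two values count as about the same.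

The second solvent is treated by the same pair of models. Going from the gas phase to a conductor-like polarizable continuum model of toluene at B3LYP-D3(BJ)/def2-SVP, in electronic energy, moves the barrier, counted from the separated molecules, by 0.3 kcal/mol: the two values count as about the same. Going from the gas phase to the SMD (solvation model based on density) continuum model of toluene at B3LYP-D3(BJ)/def2-SVP, in electronic energy, moves the barrier, counted from the separated molecules, by 0.2 kcal/mol: the two values count as about the same.

The remaining question is where the step leads, from the two open molecules to the ring. The step shows a reaction energy of -67.1 kcal/mol at B3LYP-D3(BJ)/def2-SVP in the gas phase, in electronic energy, between the minima at the two ends of the path. The step has a reaction energy of -69.2 kcal/mol at ωB97M-V/def2-TZVP//B3LYP-D3(BJ)/def2-SVP in the gas phase, in electronic energy, between the minima at the two ends of the path.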